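`COc1ccc([C:7]2=[N:8][C@H:2](C)[CH2:5]2)cc1`

C7 carries a para-methoxyphenyl group and is double-bonded to N8. C2, the ring carbon on the other side of N8, bears a methyl group and one hydrogen. C5 is a methylene between C2 and C7, and N8 has no substituent. These four atoms close a four-membered ring. The step as drawn is `COc1ccc([C:7]2=[N:8][C@H:2](C)[CH2:5]2)cc1>>COc1ccc([C:7](/[N:8]=[CH:2]\C)=[CH2:5])cc1`.

As drawn, from left to right, this step is a four-electron ring opening of a 1-azetine.

Reading the two sides against each other, C5-C2 breaks. C5-C7 rises to a double bond, N8-C2 rises to a double bond, and C7-N8 drops to a single bond. The product is an open chain: C7 keeps its aryl group and now ends in a methylene, while C2 keeps its methyl group.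

The drawn structures carry no energy. How high does the saddle point of this step stand above the ring? What sign does the reaction energy carry? And how far does each number differ from one level to the next?

The saddle point and the minima on both sides were optimised at B3LYP-D3(BJ)/def2-SVP, and each other level is a single point on those geometries. What follows is electronic energy at B3LYP-D3(BJ)/def2-SVP in the gas phase wherever nothing else is named, with each barrier counted from the reactant at its lowest located minimum. For the opening of the ring, the calculation finds a 38.3 kcal/mol barrier in electronic energy above the reactant at its lowest located minimum at B3LYP-D3(BJ)/def2-SVP in the gas phase. Between the two sides of the step stands a reaction energy in electronic energy between the separate, relaxed molecules of the two sides at B3LYP-D3(BJ)/def2-SVP in the gas phase that comes to -1.7 kcal/mol.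

Four further levels remain, and they are taken one at a time, each with its barrier and its reaction energy. The next level shares its basis set with the geometry's own level, and the step has a 39.4 kcal/mol barrier in electronic energy above the reactant at its lowest located minimum at B3LYP/def2-SVP//B3LYP-D3(BJ)/def2-SVP in the gas phase. The two sides are then separated by a reaction energy in electronic energy between the separate, relaxed molecules of the two sides at B3LYP/def2-SVP//B3LYP-D3(BJ)/def2-SVP in the gas phase that comes to -0.5 kcal/mol.

Another basis set comes next, and with it the ring opening has a 39.7 kcal/mol barrier in electronic energy above the reactant at its lowest located minimum at B3LYP/6-31G(d)//B3LYP-D3(BJ)/def2-SVP in the gas phase. The two sides here show a reaction energy in electronic energy between the separate, relaxed molecules of the two sides at B3LYP/6-31G(d)//B3LYP-D3(BJ)/def2-SVP in the gas phase that comes to 0.7 kcal/mol. Set against B3LYP-D3(BJ)/def2-SVP, B3LYP/6-31G(d)//B3LYP-D3(BJ)/def2-SVP raises the barrier, counted from the reactant at its lowest located minimum, by 1.3 kcal/mol, both in electronic energy in the gas phase.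

The following level keeps that basis set under a different functional. Here the step has a 43.0 kcal/mol barrier in electronic energy above the reactant at its lowest located minimum at M06-2X/6-31G(d)//B3LYP-D3(BJ)/def2-SVP in the gas phase. Its two sides show a reaction energy in electronic energy between the separate, relaxed molecules of the two sides at M06-2X/6-31G(d)//B3LYP-D3(BJ)/def2-SVP in the gas phase that comes to 2.4 kcal/mol. Set against B3LYP-D3(BJ)/def2-SVP, M06-2X/6-31G(d)//B3LYP-D3(BJ)/def2-SVP raises the barrier, counted from the reactant at its lowest located minimum, by 4.6 kcal/mol, both in electronic energy in the gas phase.

The remaining level has the basis set of the geometry's own level. The ring opening there has a 44.1 kcal/mol barrier in electronic energy above the reactant at its lowest located minimum at ωB97X-D/def2-SVP//B3LYP-D3(BJ)/def2-SVP in the gas phase. For the two sides it gives a reaction energy in electronic energy between the separate, relaxed molecules of the two sides at ωB97X-D/def2-SVP//B3LYP-D3(BJ)/def2-SVP in the gas phase that comes to 3.5 kcal/mol. Set against B3LYP-D3(BJ)/def2-SVP, ωB97X-D/def2-SVP//B3LYP-D3(BJ)/def2-SVP raises the barrier, counted from the reactant at its lowest located minimum, by 5.8 kcal/mol, both in electronic energy in the gas phase.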